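I begin with what the forecaster could see. It had the drawn structures, the bonds that change, the level and the medium. It had no energy, no length and no bond order from the calculation. I start where it started, with the drawing.

I write the reaction out: `[cH:4]1[cH:2][n:11][n:1][cH:7][n:10]1.CS[C:6](C)=[CH2:8]>>CS[C@:6]1(C)[C@H:2]2[CH:4]=[N:10][C@H:7]([N:1]=[N:11]2)[CH2:8]1`.

As drawn, from left to right, this step is a Diels-Alder reaction of an azine with an alkene.

Partner A is `[cH:4]1[cH:2][n:11][n:1][cH:7][n:10]1`, which bears N1, C2, C4, C7, N10 and N11, and partner B is `[CH2:8]=[C:6](C)SC`, which bears C6 and C8.

I fix the atoms before anything else. Partner A is a six-membered ring with three nitrogens. I walk round it: C4, C2, N11, N1, C7, N10, and back to C4. C2 and C7 stand opposite each other. C2 has one nitrogen neighbour, N11. C7 has two, N1 and N10. In partner B, C6 carries a methyl group and a methylthio group, and C8 is the methylene end.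

Now the drawn product. Two bonds form, C2-C6 and C7-C8. No bond breaks outright. C2 and C7 become bridgeheads. Three bridges join them: N11 and N1, C4 and N10, C6 and C8. N11-N1 rises to a double bond. C4-N10 rises to a double bond. C6-C8 drops to a single bond. That is all I can read off the drawing, so I turn to the forecaster's reasoning.

The forecaster reasoned that the ring nitrogens would drain density from the ring carbons. It reasoned that the methylthio group on C6 would push density into the alkene and toward C8. The forecaster judged C7 to be the most depleted ring carbon, since it reasoned that two flanking nitrogens would drain it hardest. It expected C8 to reach for C7. The forecaster expected a short C7-C8 at the transition state. It expected a long C2-C6, since it thought C2 a weaker electrophile and C6 hard to reach. The forecaster argued that breaking up the ring would cost energy, and it reasoned that the match of the partners would ease the climb. The forecaster thought that freedom lost from the complex onward would add to the barrier. The forecaster concluded that the transition state would lie early, since it pictured C2-C6 still long and the ring still planar.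

I leave the forecast there. Now I turn to the calculation, and it finds a single imaginary frequency of 497i cm-1. I take the new bond at C8 now. The optimised structure has C7-C8 at 1.93 Å at the transition state. The forecast of 2.05 Å for C7-C8 came out 0.12 Å too long, which counts as a hit. I go to the new bond at C6, and the geometry has C2-C6 at 2.41 Å. The forecast of 2.75 Å for C2-C6 came out 0.34 Å too long.

Lengths settle the geometry, and I still need to know how far the bonding has come. Bond orders are Wiberg bond orders in the IAO basis and charges are IAO charges. The two new bonds show C7-C8 with a bond order of 0.52 at the transition state and C2-C6 with a bond order of 0.26. C7-C8 has covered 55% of the way to its product bond order, and C2-C6 has covered 28% of the way to its product bond order. The two forming bonds have made 42% of their change in bond order on average. The blind forecast that the transition state would be early does not hold: this is a central transition state.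

I check the rest of the picture. At the transition state, C2-C6 is less advanced than C7-C8. Along the path C7-C8 changes before C2-C6, and along the path the bonds change in one stage. I look at the motion across the saddle. Of the stretching of the two forming bonds in the imaginary mode, C7-C8 makes up 70%. Inside the ring I find N11-N1 with a bond order of 1.62 at the transition state and C4-N10 with a bond order of 1.60. The alkene bond shows C6-C8 with a bond order of 1.38.

Where does the charge go? Partner B has given up 0.20 e of charge at the transition state, and partner A has taken up 0.20 e of charge at the transition state.

Now the energy. Energies are given in free energy (low modes after Grimme, 1 atm) at B3LYP-D3(BJ)/def2-SVP in the gas phase, unless something else is named, and a barrier is counted from the complex of the two partners. Which orbital pair is the closer one? The gap from the HOMO of partner A to the LUMO of partner B, 7.1 eV, is larger than the gap from the HOMO of partner B to the LUMO of partner A, 3.5 eV. Both partners have to change shape on the way up, and I price that one partner at a time. The calculation charges 25.4 kcal/mol of electronic energy to distort partner A into its transition-state shape at B3LYP-D3(BJ)/def2-SVP in the gas phase. Next comes 13.7 kcal/mol of electronic energy to distort partner B into its transition-state shape at B3LYP-D3(BJ)/def2-SVP in the gas phase. Against these stands an electronic interaction energy of -21.8 kcal/mol between the two distorted partners at the transition state at B3LYP-D3(BJ)/def2-SVP in the gas phase.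

I also want the balance of the step, and the computed path has a 3.3 kcal/mol reaction energy in free energy (low modes after Grimme, 1 atm) between the minima at the two ends of the path at B3LYP-D3(BJ)/def2-SVP in the gas phase. One number remains, the climb itself, and the calculation gives a barrier of 28.6 kcal/mol in free energy (low modes after Grimme, 1 atm) above the complex of the two partners at B3LYP-D3(BJ)/def2-SVP in the gas phase. The blind forecast of 23.0 kcal/mol for the barrier in free energy (low modes after Grimme, 1 atm) above the complex of the two partners at B3LYP-D3(BJ)/def2-SVP in the gas phase came out 5.6 kcal/mol too low. On the same geometries the more reliable ωB97M-V/def2-TZVP gives this step a reaction energy of -2.7 kcal/mol in free energy. In free energy the path therefore ends below its start, not above.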